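What happens to this sulfonium ylide, bond by bond, and how high is its barrier?

Let us begin with what sits on the reacting atoms in `C[C:7](C)([S@@+:8](c1ccccc1F)[CH2-:5])[CH3:6]>>Fc1ccccc1[S:8][CH3:5].C[C:7](C)=[CH2:6]`. The sulfur S8 bears a formal positive charge and three carbon groups: a phenyl ring with a fluorine ortho to S8, the methylene carbon C5, and the carbon C7. C5 bears the formal negative charge and two hydrogens. C7 carries three methyl groups, and one of them, with carbon C6, holds the hydrogen H6.

The step drawn here, read from left to right, is an alpha',beta elimination of a free sulfonium ylide over five centres, the ylide carbon taking the beta hydrogen, giving an alkene and a sulfide.

Now follow the atoms. H6 passes from C6 to C5: the H6-C6 bond breaks and the H6-C5 bond forms, making C5 the methyl carbon of the sulfide `[CH3:5][S:8]c1ccccc1F`. The C7-S8 bond breaks, detaching C7 from the sulfur. C6-C7 rises to a double bond, and C6 becomes the methylene end of the alkene `C=C(C)C`. Both products are neutral as drawn, with no formal charge on S8 or C5.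

Each barrier stands above the reactant at its lowest located minimum; a solvent model enters by single points alone, on the geometries optimised in the gas phase; one level serves throughout, B3LYP-D3(BJ)/def2-SVP, and the energies are electronic. For this step the calculation gives a barrier of 9.2 kcal/mol in the gas phase and of 10.5 kcal/mol in a conductor-like polarizable continuum model of acetonitrile; the shift with the change of medium is +1.3 kcal/mol. Looking at all 62 counted steps of this class, eight of ten shifts lie from +0.3 kcal/mol to +2.2 kcal/mol, around a median of +1.2 kcal/mol; this step belongs to those counted and lies within that span. Should a further step of the class come up, add 1.2 kcal/mol to the value in the gas phase, and the result estimates that step's barrier in the conductor-like model of acetonitrile, in most cases within 1.0 kcal/mol, the farthest that the span runs from its median; the margin takes up the spread of the shift: how near a continuum model comes to a real solvent is another matter; the margin of this class is larger than half of its median shift (1.0 kcal/mol against 1.2 kcal/mol): in eight of ten counted steps the barrier shifts the same way, by +0.3 kcal/mol at one end and +2.2 kcal/mol at the other, so the class gives the direction and not the size. Worked through for this step, 9.2 kcal/mol plus 1.2 kcal/mol equals 10.4 kcal/mol; the barrier computed in the conductor-like model of acetonitrile is 10.5 kcal/mol; the gap, 0.1 kcal/mol, lies inside the margin; without the 1.2 kcal/mol of the rule the gap is 1.3 kcal/mol.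

How often such an estimate holds was counted on some computed cases of the class; for further cases it may hold less often.

This step's gas-phase barrier is better taken from ωB97M-V/def2-TZVP, which on the same geometries gives 20.1 kcal/mol.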